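Problem for myself: `CC(O)[C:7](=[CH2:6])[CH2:5][O:2]N.[H][H]>>CC(O)[C:7]([CH3:6])=[CH2:5].N[OH:2]`. How high is the barrier, and what kind of transition state is this? I want the answer in this convention. The RGD1 data set reports no path followed from this saddle point at a DFT level; it assigned the saddle point to this reaction with a trained classifier. The saddle point and the energies are the set's: electronic energies at B3LYP-D3/TZVP in the gas phase, each side as the set optimised it, each molecule on its own. Ours, at B3LYP-D3(BJ)/def2-SVP on the set's geometries, are the bond orders (Wiberg, IAO basis) and the IAO charges.

I read the structures. In `[CH2:6]=[C:7]([CH2:5][O:2]N)C(C)O` the oxygen O2 hangs on the methylene carbon C5, and C5 is bonded to C7, which carries the double bond to C6. The partner is `[H][H]`. In the products, `[CH2:5]=[C:7]([CH3:6])C(C)O` has a methyl group at C6 and `N[OH:2]` holds O2.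

I commit to the bond list. C6-Ha forms. O2-Hb forms. Ha-Hb breaks. C5-O2 breaks. C6-C7 drops to a single bond. C7-C5 rises to a double bond.

What shape do the reacting atoms take? The reacting atoms C6, C7, C5, O2, Hb and Ha form a ring of six.

How does the carbon frame look there? The calculation finds a bond order of 1.44 for C7-C5 at the transition state and a bond order of 1.43 for C6-C7.

How far have the four forming and breaking bonds come? Computed shares: C5-O2 stands at 63% of its change in bond order, and C6-Ha stands at 27% of its change in bond order. For the overall position, on average the four forming and breaking bonds stand at 43% of their change in bond order, and the saddle point is central.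

How high is the climb? The set's energies give a barrier above the separate reactants that comes to 54.5 kcal/mol. What does the reaction return? I note a reaction energy of -23.1 kcal/mol. The way back has a 77.6 kcal/mol reverse barrier above the separate products.

In short: a barrier of 54.5 kcal/mol above the separate reactants at B3LYP-D3/TZVP; a central transition state. A second calculation, at the more reliable ωB97M-V/def2-TZVP//B3LYP-D3(BJ)/def2-SVP and with each molecule at its lowest located minimum, gives this step a forward barrier of 68.7 kcal/mol.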